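Groups first, straight from the drawing: `CO[C@H:9]1[CH2:8][C:1](C(F)(F)F)=[N:6]1>>CO/[CH:9]=[N:6]/[C:1](C(F)(F)F)=[CH2:8]`. The methoxy group sits on C9, which also bears one hydrogen and is bonded to N6 and C8. The trifluoromethyl group sits on C1, which carries the double bond to N6. C8 is a methylene between C1 and C9. Counting round, the left-hand molecule is a four-membered ring with one nitrogen in it, and the right-hand molecule is an open chain.

Reading across the arrow, C8-C9 breaks. N6-C9 rises to a double bond, C8-C1 rises to a double bond, and C1-N6 drops to a single bond.

The step drawn here, read from left to right, is a four-electron ring opening of a 1-azetine.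

Open questions for these notes: how high is the saddle point above the ring? What does the quoted height become when the kind of energy changes, and when the level changes? Where does the open chain end up against the ring?

Convention before any number: unless something else is named, an energy here is an electronic energy at ωB97M-V/def2-TZVP on geometries from B3LYP-D3(BJ)/def2-SVP in the gas phase, and a barrier is counted from the reactant at its lowest located minimum.

On that footing the ring opening faces a barrier in electronic energy above the reactant at its lowest located minimum at ωB97M-V/def2-TZVP//B3LYP-D3(BJ)/def2-SVP in the gas phase that comes to 24.7 kcal/mol. This is the bare electronic figure, the bottom of the ladder of kinds.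

First rung, zero-point energy: the same saddle point shows a barrier in electronic energy with zero-point energy above the reactant at its lowest located minimum at ωB97M-V/def2-TZVP//B3LYP-D3(BJ)/def2-SVP in the gas phase that comes to 23.2 kcal/mol. The enthalpy rung carries a barrier in enthalpy above the reactant at its lowest located minimum at ωB97M-V/def2-TZVP//B3LYP-D3(BJ)/def2-SVP in the gas phase that comes to 23.2 kcal/mol. Then comes free energy, where the calculation has a barrier in free energy (harmonic, 1 atm) above the reactant at its lowest located minimum at ωB97M-V/def2-TZVP//B3LYP-D3(BJ)/def2-SVP in the gas phase that comes to 22.7 kcal/mol. Switching the standard state in the harmonic treatment, the step shows a barrier in free energy (harmonic, 1 M) above the reactant at its lowest located minimum at ωB97M-V/def2-TZVP//B3LYP-D3(BJ)/def2-SVP in the gas phase that comes to 22.7 kcal/mol.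

Reminder on the soft vibrations: the treatment of low modes after Grimme places each vibration's entropy between that of a harmonic oscillator and that of a free rotor, closer to the rotor the softer the vibration, while zero-point energy and enthalpy stay harmonic.

With that treatment the step has a barrier in free energy (low modes after Grimme, 1 atm) above the reactant at its lowest located minimum at ωB97M-V/def2-TZVP//B3LYP-D3(BJ)/def2-SVP in the gas phase that comes to 22.9 kcal/mol. Its other standard state closes the ladder, with a barrier in free energy (low modes after Grimme, 1 M) above the reactant at its lowest located minimum at ωB97M-V/def2-TZVP//B3LYP-D3(BJ)/def2-SVP in the gas phase that comes to 22.9 kcal/mol.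

The ladder can also be read as shifts at the level of the geometries. At its start, going from electronic energy to electronic energy with zero-point energy at B3LYP-D3(BJ)/def2-SVP in the gas phase lowers the barrier, counted from the reactant at its lowest located minimum, by 1.5 kcal/mol. At its far end, going from electronic energy to free energy (low modes after Grimme, 1 M) at B3LYP-D3(BJ)/def2-SVP in the gas phase lowers the barrier, counted from the reactant at its lowest located minimum, by 1.8 kcal/mol.

Now the level of theory, with the kind of energy back at the bare electronic one. Side by side, keeping the structures of the saddle point and of the minima on both sides as B3LYP-D3(BJ)/def2-SVP gave them, the barrier in electronic energy above the reactant at its lowest located minimum in the gas phase is 21.5 kcal/mol at B3LYP-D3(BJ)/def2-SVP, 24.8 kcal/mol at M06-2X/6-31G(d), 23.4 kcal/mol at PBE0-D3(BJ)/def2-TZVP, 25.4 kcal/mol at ωB97X-D/6-311+G(d,p) and 24.7 kcal/mol at ωB97M-V/def2-TZVP.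

Each of the others can be set against the level of the geometries on its own. For the first of them, in electronic energy in the gas phase, the change from B3LYP-D3(BJ)/def2-SVP to M06-2X/6-31G(d)//B3LYP-D3(BJ)/def2-SVP raises the barrier, counted from the reactant at its lowest located minimum, by 3.3 kcal/mol. Next, in electronic energy in the gas phase, the change from B3LYP-D3(BJ)/def2-SVP to PBE0-D3(BJ)/def2-TZVP//B3LYP-D3(BJ)/def2-SVP raises the barrier, counted from the reactant at its lowest located minimum, by 1.9 kcal/mol. And for the third, in electronic energy in the gas phase, the change from B3LYP-D3(BJ)/def2-SVP to ωB97X-D/6-311+G(d,p)//B3LYP-D3(BJ)/def2-SVP raises the barrier, counted from the reactant at its lowest located minimum, by 3.9 kcal/mol.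

That leaves the open chain at the end of the path. The step has a reaction energy of -22.6 kcal/mol in electronic energy between the minima at the two ends of the path at B3LYP-D3(BJ)/def2-SVP in the gas phase. The ring opening shows a reaction energy of -18.0 kcal/mol in electronic energy between the minima at the two ends of the path at ωB97M-V/def2-TZVP//B3LYP-D3(BJ)/def2-SVP in the gas phase.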